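Two bonds have to break in `Cc1ccc([C:9]2=[CH:6][CH2:5][C:3](=[O:2])[C@H:7]2C)cc1>>Cc1ccc(/[C:9]([CH:6]=[CH2:5])=[CH:7]/C)cc1.[C-:3]#[O+:2]`: C5-C3 and C7-C3. What holds C3 in place? Look at the reactant, and you see that C3 carries O2 and stands in a five-membered ring with C5, C6, C9 and C7. C9 bears the methylphenyl ring, and C7 bears a methyl group. Cut both bonds and C3 leaves with O2 as carbon monoxide, `[C-]#[O+]`. What remains is the diene `[CH2:5]=[CH:6]/[C:9](=[CH:7]\C)c1ccc(C)cc1`, with C5, C6, C9 and C7 in a row. Read along that row in the drawing: C5-C6 rises to a double bond, C9-C7 rises to a double bond, and C6-C9 drops to a single bond; outside the row, C3-O2 rises to a triple bond.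

The step drawn here, read from left to right, is a cheletropic loss of carbon monoxide from a cyclic ketone to a diene.

So you have three open questions. How high is the saddle point? How far does that number differ from level to level? And what does the whole step cost?

The level is B3LYP-D3(BJ)/def2-SVP in the gas phase and the energies are given in electronic energy, unless something else is named; a barrier is counted from the reactant at its lowest located minimum. The saddle point and the minima on both sides were optimised at B3LYP-D3(BJ)/def2-SVP, and every other level here is a single point on those geometries.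

Start with the level of the geometries, where the calculation finds a barrier of 58.1 kcal/mol in electronic energy above the reactant at its lowest located minimum at B3LYP-D3(BJ)/def2-SVP in the gas phase. For the whole step you have a reaction energy of 32.0 kcal/mol in electronic energy between the separate, relaxed molecules of the two sides at B3LYP-D3(BJ)/def2-SVP in the gas phase.

Now, what does B3LYP-D3(BJ)/6-31G(d) give? The saddle point stands at a barrier of 56.4 kcal/mol in electronic energy above the reactant at its lowest located minimum at B3LYP-D3(BJ)/6-31G(d)//B3LYP-D3(BJ)/def2-SVP in the gas phase. Set against B3LYP-D3(BJ)/def2-SVP, B3LYP-D3(BJ)/6-31G(d)//B3LYP-D3(BJ)/def2-SVP lowers the barrier, counted from the reactant at its lowest located minimum, by 1.7 kcal/mol, both in electronic energy in the gas phase. The whole step comes to a reaction energy of 31.6 kcal/mol in electronic energy between the separate, relaxed molecules of the two sides at B3LYP-D3(BJ)/6-31G(d)//B3LYP-D3(BJ)/def2-SVP in the gas phase.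

Turn to M06-2X/6-311+G(d,p). Here you read a barrier of 58.1 kcal/mol in electronic energy above the reactant at its lowest located minimum at M06-2X/6-311+G(d,p)//B3LYP-D3(BJ)/def2-SVP in the gas phase. Set against B3LYP-D3(BJ)/def2-SVP, M06-2X/6-311+G(d,p)//B3LYP-D3(BJ)/def2-SVP moves the barrier, counted from the reactant at its lowest located minimum, by 0.0 kcal/mol, which counts as about the same, both in electronic energy in the gas phase. For the whole step, the entry is a reaction energy of 26.5 kcal/mol in electronic energy between the separate, relaxed molecules of the two sides at M06-2X/6-311+G(d,p)//B3LYP-D3(BJ)/def2-SVP in the gas phase.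

And ωB97X-D/6-311+G(d,p)? It gives a barrier of 62.8 kcal/mol in electronic energy above the reactant at its lowest located minimum at ωB97X-D/6-311+G(d,p)//B3LYP-D3(BJ)/def2-SVP in the gas phase. Set against B3LYP-D3(BJ)/def2-SVP, ωB97X-D/6-311+G(d,p)//B3LYP-D3(BJ)/def2-SVP raises the barrier, counted from the reactant at its lowest located minimum, by 4.7 kcal/mol, both in electronic energy in the gas phase. The step as a whole stands at a reaction energy of 30.8 kcal/mol in electronic energy between the separate, relaxed molecules of the two sides at ωB97X-D/6-311+G(d,p)//B3LYP-D3(BJ)/def2-SVP in the gas phase.

One level remains, ωB97X-D/def2-TZVP. There the saddle point comes out with a barrier of 62.5 kcal/mol in electronic energy above the reactant at its lowest located minimum at ωB97X-D/def2-TZVP//B3LYP-D3(BJ)/def2-SVP in the gas phase. Set against B3LYP-D3(BJ)/def2-SVP, ωB97X-D/def2-TZVP//B3LYP-D3(BJ)/def2-SVP raises the barrier, counted from the reactant at its lowest located minimum, by 4.5 kcal/mol, both in electronic energy in the gas phase. For the whole step, you finish with a reaction energy of 29.8 kcal/mol in electronic energy between the separate, relaxed molecules of the two sides at ωB97X-D/def2-TZVP//B3LYP-D3(BJ)/def2-SVP in the gas phase.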